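Let us start with what is on the board. The reactant is `Nc1cn[nH]c1`, with labels `Nc1c[n:2][nH:3][cH:5]1`: a five-membered ring with two neighbouring nitrogens, N2 and N3, and an amino group on the carbon next to C5. N3 already carries one hydrogen. C5 is bonded directly to N3 and carries H5. The product is `NC1=[C-:5][NH2+:3][N:2]=C1`: N3 now holds two hydrogens and a formal positive charge, and C5 holds a formal negative charge. So we have two bonds to deal with. C5-H5 breaks and N3-H5 forms. C5, N3 and H5 are the reacting atoms, and at the transition state they make a ring of three atoms.

What would one expect from the drawing alone? The forecaster reasoned that a hydrogen shift between directly bonded atoms should pass through a tight three-centre arrangement, and it reasoned that such a shift would be costly. The forecaster judged the charge-separated product to be high in energy, so it expected a transition state that resembles the product, with a barrier above what tautomerisations usually ask. The forecaster argued that H5 would have to lengthen away from C5 to come within reach of N3, so it expected the carbon-hydrogen bond to loosen first and the new bond to nitrogen to come closely behind. It expected one smooth motion, with no intermediate on the way.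

Now we walk the path from the reactant end. Two conventions before any number goes up. For the energies, what follows is electronic energy at B3LYP-D3(BJ)/def2-SVP in the gas phase wherever nothing else is named, with each barrier counted from the minimum at the reactant end of the path. For the bonding, the charges are IAO charges and the bond orders are of Wiberg's kind, in the IAO basis.

We look at H5 near the start of the stretch and ask how it stands between its two partners. The calculation gives that at 9% of the stretch of the path in which the bonds change the electronic energy at B3LYP-D3(BJ)/def2-SVP in the gas phase is 53.9 kcal/mol above the minimum at the reactant end of the path, with N3-H5 at 1.61 Å (bond order 0.05), C5-H5 at 1.15 Å (0.86).

The next thing to look at is the top of the profile, again with an eye on the two distances to H5. Where does it lie? In the calculation the transition state comes at 60% of the stretch of the path in which the bonds change. There, at 60% of the stretch of the path in which the bonds change the electronic energy at B3LYP-D3(BJ)/def2-SVP in the gas phase is 87.4 kcal/mol above the minimum at the reactant end of the path, with N3-H5 at 1.17 Å (bond order 0.54), C5-H5 at 1.44 Å (0.32). As for the two bonds at that place, C5-H5 and N3-H5 are about equally far along at the transition state.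

On the position of the saddle point, the blind forecast that the transition state would be late holds: judged by how far the bond changes have come, the transition state is late.

How do the two bonds share the stretch? The calculation gives that C5-H5 reaches half of its change at 48% of the stretch of the path in which the bonds change, and that N3-H5 reaches half of its change at 52% of that stretch. On the sequence, the blind forecast that C5-H5 would change before N3-H5 along the path stays open: the calculation does not settle it. On the shape of the path, the forecast that the path would run in one stage holds: along the path the bonds change in one stage.

That leaves the height. For the climb the calculation gives a barrier of 87.4 kcal/mol in electronic energy above the minimum at the reactant end of the path at B3LYP-D3(BJ)/def2-SVP in the gas phase. With the energy redone on the same geometry it gives a barrier of 83.8 kcal/mol in electronic energy above the minimum at the reactant end of the path at ωB97M-V/def2-TZVP//B3LYP-D3(BJ)/def2-SVP in the gas phase. On the height, the blind forecast of 72.0 kcal/mol for the barrier in electronic energy above the minimum at the reactant end of the path at B3LYP-D3(BJ)/def2-SVP in the gas phase came out 15.4 kcal/mol too low.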